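`[F:6][C:7][F:5].CC(=O)OCC(C)(C)[C:2]#[CH:9]`

Two bonds to make, C7-C9 and C7-C2, and none to break in `[F:6][C:7][F:5].CC(=O)OCC(C)(C)[C:2]#[CH:9]>>CC(=O)OCC(C)(C)[C:2]1=[CH:9][C@@:7]1([F:6])[F:5]`. As drawn, from left to right, this step is an addition of a singlet carbene to an alkyne (a cyclopropene forms). The carbene, `[F:6][C:7][F:5]`, is a neutral carbon C7 with two bonds only, one to F5 and one to F6. The alkyne, `[CH:9]#[C:2]C(C)(C)COC(C)=O`, has its triple bond between C2 and C9 at the end of the chain. C9 is the terminal carbon and carries one hydrogen. C2 carries the rest of the chain: a carbon with two methyl groups and a methylene, and that methylene is bound to the oxygen of an acetate ester. In the product, `CC(=O)OCC(C)(C)[C:2]1=[CH:9][C:7]1([F:6])[F:5]`, C7, C2 and C9 make up a three-membered ring. C9-C2, a triple bond in the alkyne, is a double bond inside that ring. C7 now has four neighbours: F5, F6, C2 and C9. On the ring, C9 is the carbon with the hydrogen and C2 is the carbon with the chain. Barriers are heights above the separated molecules; the structures are the gas-phase ones throughout, and a solvent model is laid on them in single-point calculations; barriers are told in electronic energy, at B3LYP-D3(BJ)/def2-SVP. In the gas phase this step's barrier is 4.7 kcal/mol; in a conductor-like polarizable continuum model of toluene it is 5.4 kcal/mol; that makes a shift of +0.7 kcal/mol. Among the steps counted for the class, 101 in all, eight of ten shifts lie from +0.5 kcal/mol to +1.0 kcal/mol, around a median of +0.7 kcal/mol; this step is one of the counted; it lies within that span. With a further step of the class in view, the barrier in the conductor-like model of toluene is estimated as the one in the gas phase plus 0.7 kcal/mol; the margin on that is 0.3 kcal/mol, the farthest that the span runs from its median; the margin is as wide as the shift scatters in the class and says nothing of a model's accuracy. Put to this step, the rule gives 4.7 kcal/mol plus 0.7 kcal/mol, or 5.4 kcal/mol: to the tenth the barrier computed in the conductor-like model of toluene; the barrier in the gas phase, left as it is, lies 0.7 kcal/mol from the value computed in the conductor-like model of toluene.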